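The bonds to be broken in `C[C:6]1=[C:4](c2ccco2)[N:7](C)[C:2](=[O:1])[C:8]1=[O:3]>>C[C:6](/[C:4](c1ccco1)=[N:7]/C)=[C:8]=[O:3].[C-:2]#[O+:1]` are N7-C2 and C2-C8, and no new bond forms between atoms not already joined. The step drawn here, read from left to right, is a loss of carbon monoxide from a pyrrole-2,3-dione to an imidoylketene.

The reactant holds a five-membered ring of N7, C2, C8, C6 and C4. N7 is the ring nitrogen: it carries a methyl group and is bonded to C2 and C4. C2 is a carbonyl carbon, double-bonded to O1, so N7-C2 is an amide link. C8 is a second carbonyl carbon, double-bonded to O3, and C2-C8 joins the two carbonyl groups directly. C6 is bonded to C8 and carries the other methyl group. C4 carries a furyl group, attached through the furan carbon next to the furan oxygen. C6 and C4 are joined by the one carbon-carbon double bond of the five-membered ring. The furan ring and both methyl groups stand outside the list of bonds that change.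

With N7-C2 and C2-C8 broken, C2 and O1 form a separate molecule, carbon monoxide, drawn with a triple bond between C2 and O1, a formal negative charge on C2 and a formal positive charge on O1. The other four ring atoms, N7, C4, C6 and C8, make up an open chain. In this chain, N7-C4 rises to a double bond, C6-C4 drops to a single bond, and C8-C6 rises to a double bond. C8 now bears double bonds to both C6 and O3, the ketene unit, while N7 bears its methyl group and a double bond to C4, the imine unit.

Both barriers count from the reactant at its lowest located minimum, at B3LYP-D3(BJ)/def2-SVP, with geometries and harmonic frequencies of that level, as an ideal gas at 298.15 K and 1 atm; in this class one molecule passes through the saddle point. A Gibbs free energy of activation adds to the electronic barrier the changes in zero-point energy, thermal enthalpy and, times minus the temperature, entropy. This reaction's barrier: 53.2 kcal/mol in electronic energy, 49.7 kcal/mol in free energy; the correction is -3.5 kcal/mol. One molecule keeps its translation and nearly all its rotation: the entropy term alone comes to -0.7 kcal/mol. Four in five of 176 counted reactions of the class show a correction from -5.5 kcal/mol to -4.2 kcal/mol, median -4.8 kcal/mol; here it lies over that range. A margin of 0.7 kcal/mol around the electronic barrier less 4.8 kcal/mol took in at least four in five of these reactions: keep it for a further reaction. 53.2 kcal/mol less 4.8 kcal/mol leaves 48.4 kcal/mol; computed: 49.7 kcal/mol; the gap, 1.3 kcal/mol, lies outside the margin.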